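`C[CH:6]=[CH2:4].O[CH2:5][CH:9](O)[OH:1]`

Start with the ring of six reacting atoms at the saddle point, O1, H1, C4, C6, C5 and C9, where the bonds of this step change: `C[CH:6]=[CH2:4].O[CH2:5][CH:9](O)[OH:1]>>O[CH:9]=[O:1].C[CH:6]([CH3:4])[CH2:5]O`. Sorted by what happens to the bonds, this step stands with steps that start from two molecules, from a public data set, recomputed at one level, in which likewise a carbon-carbon bond forms, a carbon-hydrogen bond forms, a carbon-carbon bond breaks, a hydrogen-oxygen bond breaks, a carbon-oxygen single bond becomes a double bond and a carbon-carbon double bond becomes a single bond. For the class it counts which bonds change and which of them share an atom, nothing else in the molecules; no member has more than 10 non-hydrogen atoms.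

What are you looking at on the left? One molecule is propene: a double bond joins C6, which carries the methyl group and one hydrogen, to C4, the methylene end. The other is a triol. Its C9 carries one hydrogen and two hydroxyl groups, and one of those hydroxyl groups is O1 with H1 on it. Bonded to C9 is C5, a methylene carbon with the third hydroxyl group.

Which bonds change? O1-H1 breaks and C9-C5 breaks. H1-C4 forms, which puts that hydrogen on the methylene end of propene. C5-C6 forms, which joins the hydroxyl-bearing methylene carbon to the inner alkene carbon. C9-O1 rises to a double bond, and C6-C4 drops to a single bond.

And what is new on the right? You get formic acid, with O1 now the carbonyl oxygen on C9, and isobutanol, whose C6 now bears C5 and whose C4 is now a methyl group.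

The two barriers told here count from the separated molecules; in this class two molecules meet at the saddle point; all at B3LYP-D3(BJ)/def2-SVP in the gas phase, the geometries and harmonic frequencies too. A barrier with zero-point energy is the electronic barrier plus the change in the energy that vibrations retain at absolute zero. This step's barrier is 70.1 kcal/mol in electronic energy and 67.2 kcal/mol with zero-point energy: a correction of -2.9 kcal/mol. The class is counted over 67 steps: their median correction is -2.2 kcal/mol, and four in five of them fall between -3.3 kcal/mol and -1.3 kcal/mol; the step told here lies inside that range. For a further step of the class: its electronic barrier less 2.2 kcal/mol, margin 1.1 kcal/mol: enough in at least four of five counted steps. What the median correction gives here, 67.9 kcal/mol, misses the computed 67.2 kcal/mol by 0.7 kcal/mol: inside the margin. B3LYP-D3(BJ)/def2-SVP puts this step's electronic barrier too low: on the same geometries ωB97M-V/def2-TZVP gives 83.8 kcal/mol.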